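`FC(F)[CH2:5][OH:8].COC[C:1](C)=[O:6]>>FC(F)[CH:5]=[O:8].COC[C@H:1](C)[OH:6]`

`C1CC1[CH2:5][OH:8].COC[C:1](C)=[O:6]>>C1CC1[CH:5]=[O:8].COC[C@@H:1](C)[OH:6]`

As drawn, from left to right, either reaction is an uncatalysed transfer of two hydrogens from an alcohol to a carbonyl group.

Same in both: the ketone, methoxyacetone, whose carbonyl carbon C1 carries a methyl group and a methoxymethyl group and is double-bonded to O6. Same too: the alcohol is primary, with C5 bonded to O8 and to two hydrogens, one of them H5, while H8 sits on O8. Two bonds form, H5-C1 and H8-O6, and two break, H5-C5 and O8-H8. C5-O8 rises to a double bond and C1-O6 drops to a single bond.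

The one thing changed is the group on C5. In the difluoromethyl member it is a carbon with two fluorines and one hydrogen, which makes the alcohol difluoroethanol. In the cyclopropyl member it is a cyclopropyl group, bonded to C5 through a ring carbon, which makes the alcohol cyclopropylmethanol. A cyclopropyl group is a ring of three carbons. So the changed group sits directly on an atom that loses a bond, and none of its own bonds is among those that form or break.

Products: difluoroacetaldehyde for the difluoromethyl member, cyclopropanecarbaldehyde for the cyclopropyl member, with C5 as the aldehyde carbon. Both members also give a secondary alcohol, where C1 carries the former H5, O6, the methyl group and the methoxymethyl group, and the former H8 sits on O6.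

Both levels are asked on one set of geometries, optimised at B3LYP-D3(BJ)/def2-SVP; which barrier is the lower is said only for gaps over 1.0 kcal/mol; all barriers here are electronic energies in the gas phase; the two barriers have one kind of zero: the separated molecules.

At B3LYP-D3(BJ)/def2-SVP the barrier is 22.0 kcal/mol for the difluoromethyl member and 18.7 kcal/mol for the cyclopropyl member: the cyclopropyl member has the lower one, by 3.3 kcal/mol.

At B3LYP-D3(BJ)/def2-TZVP, the difluoromethyl member has a barrier of 29.4 kcal/mol and the cyclopropyl member one of 24.3 kcal/mol: the two lie 5.1 kcal/mol apart, and the cyclopropyl member has the lower barrier.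

Set against B3LYP-D3(BJ)/def2-SVP, B3LYP-D3(BJ)/def2-TZVP moves the difluoromethyl member's barrier by +7.4 kcal/mol and the cyclopropyl member's by +5.6 kcal/mol: the gap (the cyclopropyl member's barrier less the difluoromethyl member's) goes from -3.3 kcal/mol to -5.1 kcal/mol and so moves by 1.8 kcal/mol.

Among 250 counted pairs that 226 reactions of the class form, the sizes of the moves have these medians: 5.5 kcal/mol for a barrier, 0.4 kcal/mol for a gap; for eight of ten gaps the move is 0.8 kcal/mol or less; counted over the 136 pairs whose gap is called at B3LYP-D3(BJ)/def2-SVP: the same order at B3LYP-D3(BJ)/def2-TZVP in 104, the other order in none, too close to call in 32; this pair is one of those counted.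

For a further pair of this class, what the gap is at B3LYP-D3(BJ)/def2-SVP serves as the estimate at B3LYP-D3(BJ)/def2-TZVP, and 0.8 kcal/mol is what eight of ten keep within; the barriers themselves move at least twice as far: 5.5 kcal/mol in the median against 0.4 kcal/mol; how true either level is lies outside these numbers.

The gap of this pair moves by 1.8 kcal/mol, which lies beyond the 0.8 kcal/mol of eight in ten; and the order stands: the lower barrier is the cyclopropyl member's at B3LYP-D3(BJ)/def2-SVP and at B3LYP-D3(BJ)/def2-TZVP.

How often such an estimate holds was counted on some computed cases of the class; for further cases it may hold less often.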